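In methyl azide, `C[N:7]=[N+:4]=[N-:5]`, the methyl group sits on N7, N4 is the central nitrogen and N5 is the terminal one. The alkyne `Fc1ccccc1[C:2]#[CH:8]` carries a 2-fluorophenyl group on C2 and a hydrogen on C8, with the fluorine on the ring carbon next to the one bonded to C2. The alkyne `c1coc([C:2]#[CH:8])n1` has the same hydrogen on C8, but its C2 bears an oxazol-2-yl group, joined through the ring carbon that stands between the ring nitrogen and the ring oxygen. The reactions as drawn are `C[N:7]=[N+:4]=[N-:5].Fc1ccccc1[C:2]#[CH:8]>>C[n:7]1[n:4][n:5][c:2](-c2ccccc2F)[cH:8]1` for the 2-fluorophenyl member and `C[N:7]=[N+:4]=[N-:5].c1coc([C:2]#[CH:8])n1>>C[n:7]1[n:4][n:5][c:2](-c2ncco2)[cH:8]1` for the oxazol-2-yl member. In each of them N7-C8 and N5-C2 form, and the product ring closes. The two reactions differ in this one group, which sits directly on C2, an atom that gains a bond.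

The forecaster reasoned that the barrier would depend mainly on how well the alkyne accepts electron density from the azide. It reasoned that the 2-fluorophenyl group would make the alkyne only mildly electron poor. The forecaster thought that the oxazol-2-yl carbon between nitrogen and oxygen would be the most electron-poor position of that ring, and that the alkyne on it would be noticeably more electrophilic. The forecaster expected the oxazol-2-yl alkyne to have the lower barrier by a clear margin.

The setting, unless another is named: electronic energy, ωB97M-V/def2-TZVP//B3LYP-D3(BJ)/def2-SVP, the gas phase, with a barrier measured from the separated molecules. Concerning the ordering of the two members, the blind forecast that the oxazol-2-yl member would have the lower barrier holds: the barrier in electronic energy above the separated molecules at ωB97M-V/def2-TZVP//B3LYP-D3(BJ)/def2-SVP in the gas phase for the oxazol-2-yl member, 18.5 kcal/mol, is lower than that for the 2-fluorophenyl member, 20.1 kcal/mol. Put as a difference, the barrier in electronic energy above the separated molecules at ωB97M-V/def2-TZVP//B3LYP-D3(BJ)/def2-SVP in the gas phase of the 2-fluorophenyl member lies 1.6 kcal/mol above that of the oxazol-2-yl member. The blind forecast of 2.0 kcal/mol for the gap by which the oxazol-2-yl member would lie below the other, both barriers taken in electronic energy above the separated molecules at ωB97M-V/def2-TZVP//B3LYP-D3(BJ)/def2-SVP in the gas phase, came out 0.4 kcal/mol too large, which counts as a hit.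

At the transition state of each member the reacting atoms form a ring of five atoms. Bond orders are Wiberg bond orders in the IAO basis, at B3LYP-D3(BJ)/def2-SVP. The new bond on the carbon that bears the changed group is N5-C2, and the new bond at the other alkyne end is N7-C8. For these two bonds, at the transition state of the oxazol-2-yl member, N7-C8 and N5-C2 are about equally far along. Set side by side, the two members are about the same in the mean share of their change in bond order that the two forming bonds have made, the share of its change in bond order that N7-C8 has made, the share of its change in bond order that N5-C2 has made and the synchronicity, all at the transition state. Along the path, the transition state is early in both members.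

Next comes the end of the step, the triazole product of each member. Here the reaction energy in electronic energy between the separate, relaxed molecules of the two sides at ωB97M-V/def2-TZVP//B3LYP-D3(BJ)/def2-SVP in the gas phase for the oxazol-2-yl member, -79.3 kcal/mol, is lower than that for the 2-fluorophenyl member, -78.1 kcal/mol. Barriers from the geometry method itself complete the comparison: the barrier in electronic energy above the separated molecules at B3LYP-D3(BJ)/def2-SVP in the gas phase for the 2-fluorophenyl member, 14.9 kcal/mol, is higher than that for the oxazol-2-yl member, 13.6 kcal/mol.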